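Look at the groups that stand at the reacting atoms in this reaction: `Clc1cccc(/[CH:8]=[S+:9]/[O-:3])c1.CS[C:2]#[C:6]C>>CS[C:2]1=[C:6](C)[C@H:8](c2cccc(Cl)c2)[S:9][O:3]1`. As drawn, from left to right, this step is a 1,3-dipolar cycloaddition of a sulfine (a thiocarbonyl oxide) to an alkyne. What do you see at the carbon of the sulfine? C8 carries one hydrogen and a benzene ring, and that ring has a chlorine at the meta position relative to C8. C8 is doubly bonded to S9, and S9 bears O3, so the sulfine offers you a chain of three atoms: C8, S9 and O3. As drawn, S9 has a positive formal charge and O3 a negative one, and the molecule as a whole is neutral. Now the alkyne, `CS[C:2]#[C:6]C`. What is attached to its two carbons? C2 carries a sulfur atom, and that sulfur carries a methyl group. C6 carries a methyl group directly. The two ends of the alkyne differ, so you have to ask which end pairs with which end of the sulfine. The labels answer that. Two bonds form, C8-C6 and O3-C2: the carbon with the methyl group is joined to the carbon with the benzene ring, and the carbon with the sulfur substituent is joined to the oxygen. And the bonds already present? C8-S9 drops to a single bond, and the triple bond C6-C2 drops to a double bond. What is new in the product, `CS[C:2]1=[C:6](C)[C@H:8](c2cccc(Cl)c2)[S:9][O:3]1`? It has a new ring of C2, C6, C8, S9 and O3, and C8 is now a stereocentre. S9 and O3 carry no formal charge.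

Both barriers count from the separated molecules, at B3LYP-D3(BJ)/def2-SVP in the gas phase, with geometries and harmonic frequencies of that level; in this class two molecules meet at the saddle point. The energy that vibrations keep at absolute zero, the zero-point energy, differs between starting point and saddle point: that difference is added. A correction of +1.3 kcal/mol leads from 6.1 kcal/mol in electronic energy to 7.4 kcal/mol with zero-point energy. 615 reactions of the class are counted: their median correction is +1.0 kcal/mol, and four of five run from +0.7 kcal/mol to +1.3 kcal/mol. Among these reactions a correction of +1.0 kcal/mol brought the electronic barrier to the one with zero-point energy, within a margin of 0.3 kcal/mol, in at least four cases in five. This reaction's own sum, 7.1 kcal/mol, misses the computed 7.4 kcal/mol by 0.3 kcal/mol: inside the margin. Oxidised sulfur needs a larger basis than def2-SVP. B3LYP-D3(BJ)/def2-SVP puts this step's electronic barrier too low: on the same geometries ωB97M-V/def2-TZVP gives 17.5 kcal/mol.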